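I start from the step as drawn: `CC(=O)[N:3]=[S@@:5](C(C)(C)C)[CH2:4][CH:8]=[CH2:6]>>CC(=O)[N:3]([CH2:6][CH:8]=[CH2:4])[S:5]C(C)(C)C`.

The forecaster reasoned that a weak and polarized sulfur-nitrogen double bond would be given up for a carbon-nitrogen single bond. It concluded that the step should be clearly exothermic.

I stop there and read the atoms myself.

The step drawn here, read from left to right, is a [2,3] rearrangement of an allyl sulfilimine to an N-allyl sulfenamide.

S5 carries the tert-butyl group and is double-bonded to N3. N3 carries the acetyl group. The allyl chain runs from C4 on sulfur through C8 to C6, its terminal carbon. The double bond of the chain lies between C8 and C6. C4-S5 breaks. C6-N3 forms. C8-C4 rises to a double bond. C6-C8 drops to a single bond. N3-S5 also drops to a single bond. The tert-butyl group stays on S5 in the drawing. The acetyl group stays on N3. That is all I can read off the structures, and I commit to it.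

Back to the forecaster. The forecaster reasoned that the acetyl group would make N3 a weaker nucleophile. It reasoned that the same group would make S5 more electrophilic. It concluded that these two effects should largely offset each other at the barrier. The forecaster inferred its figure for the barrier from the strong driving force. The forecaster expected C4-S5 to be stretched well beyond a normal carbon-sulfur single bond. It expected C6-N3 to be still long. The forecaster reasoned that the product would be considerably more stable than the reactant. It reasoned that breaking at C4-S5 would be further on than forming at C6-N3. The forecaster concluded that the transition state would be early.

Now I turn to the calculation, one question at a time. I fix the energy scale before I quote any height.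

Unless something else is named, an energy here is an electronic energy at ωB97X-D/def2-SVP on geometries from B3LYP-D3(BJ)/def2-SVP in the gas phase, and a barrier is counted from the reactant at its lowest located minimum.

How high is the step? The calculation gives a barrier of 20.2 kcal/mol in electronic energy above the reactant at its lowest located minimum at ωB97X-D/def2-SVP//B3LYP-D3(BJ)/def2-SVP in the gas phase.

The blind forecast of 22.0 kcal/mol for the barrier in electronic energy above the reactant at its lowest located minimum at ωB97X-D/def2-SVP//B3LYP-D3(BJ)/def2-SVP in the gas phase lies 1.8 kcal/mol over the calculated value and counts as a hit.

The whole step comes with a reaction energy of -30.0 kcal/mol in electronic energy between the separate, relaxed molecules of the two sides at ωB97X-D/def2-SVP//B3LYP-D3(BJ)/def2-SVP in the gas phase.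

Next I go to the saddle point. It carries a single imaginary frequency of 228i cm-1. The path runs in one stage. Of the stretching of the two forming and breaking bonds in the imaginary mode, C6-N3 makes up 73%.

Now the geometry. I take the bond that breaks. It begins as C4-S5 at 1.86 Å at the reactant end of the path. Stretched, it stands as C4-S5 at 2.53 Å at the transition state.

The forecast of 2.40 Å for C4-S5 is 0.13 Å shorter than the calculated value and counts as a hit.

I take the bond that forms. It ends up as C6-N3 at 1.47 Å at the product end of the path. The partial bond stands as C6-N3 at 2.25 Å at the transition state.

The forecast of 2.10 Å for C6-N3 is 0.15 Å shorter than the calculated value and counts as a hit.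

One question remains, the look of the saddle point. By bond order is meant the Wiberg bond order in the IAO basis, by charge the IAO charge, at B3LYP-D3(BJ)/def2-SVP.

The two reacting bonds show a C6-N3 bond order of 0.31 at the transition state and a C4-S5 bond order of 0.32. Inside the allyl chain I find a C8-C4 bond order of 1.48 and a C6-C8 bond order of 1.48. C6-N3 has made 32% of its change in bond order, and C4-S5 has made 63% of its change in bond order. The two forming and breaking bonds have made 47% of their change in bond order on average. The calculation adds a synchronicity of 0.67 at the transition state.

The blind forecast that the transition state would be early does not hold: this is a central transition state. The def2-SVP basis is too small for the bonds of oxidised sulfur. This step's reaction energy is better taken from ωB97M-V/def2-TZVP, which on the same geometries gives -21.7 kcal/mol.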